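What can be read off the drawn structures before any energy is asked for? The diene `CO[c:6]1[cH:1][cH:9]o[cH:2]1` is a five-membered ring with one oxygen atom. Its methoxy group stands on C6, next to the ring end C2, and the other ring end, C9, carries only a hydrogen atom. The alkene `C/[CH:8]=[CH:3]/[N+](=O)[O-]` has a nitro group on C3 and a methyl group on C8. In the product `CO[C:6]1=[CH:1][C@@H:9]2O[C@H:2]1[C@@H:8](C)[C@@H:3]2[N+](=O)[O-]` C9-C3 forms and C2-C8 forms, while C1-C6 rises to a double bond and C3-C8 drops to a single bond. The reacting atoms form a ring of six atoms at the saddle point, and the approach is endo.

How high should the climb be? The forecaster reasoned that the methoxy group pushes electron density into the furan ring. It reasoned that the nitro group makes the alkene an eager acceptor, and that this pairing would bring the barrier below that of an unsubstituted pair. On the reaction energy, the forecaster argued that giving up the cyclic conjugation of the furan would eat into the gain from the new sigma bonds. It expected the bicyclic frame of the adduct to temper that gain further.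

Before any number, its meaning has to be fixed: what follows is electronic energy at ωB97M-V/def2-TZVP on geometries from B3LYP-D3(BJ)/def2-SVP in the gas phase wherever nothing else is named, with each barrier counted from the separated molecules. For this saddle point the calculation finds a 10.4 kcal/mol barrier in electronic energy above the separated molecules at ωB97M-V/def2-TZVP//B3LYP-D3(BJ)/def2-SVP in the gas phase. On the height of the climb: the blind forecast of 15.0 kcal/mol for the barrier in electronic energy above the separated molecules at ωB97M-V/def2-TZVP//B3LYP-D3(BJ)/def2-SVP in the gas phase came out 4.6 kcal/mol too high. What lies on the far side is a reaction energy in electronic energy between the separate, relaxed molecules of the two sides at ωB97M-V/def2-TZVP//B3LYP-D3(BJ)/def2-SVP in the gas phase that comes to -21.4 kcal/mol. The blind forecast of -12.0 kcal/mol for the reaction energy in electronic energy between the separate, relaxed molecules of the two sides at ωB97M-V/def2-TZVP//B3LYP-D3(BJ)/def2-SVP in the gas phase came out 9.4 kcal/mol too high.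

Is that the only barrier this saddle point has? Zero-point energy is the vibrational energy that a molecule keeps even in its lowest state. With it included, one obtains a 12.1 kcal/mol barrier in electronic energy with zero-point energy above the separated molecules at ωB97M-V/def2-TZVP//B3LYP-D3(BJ)/def2-SVP in the gas phase. The next kind of energy yields an 11.3 kcal/mol barrier in enthalpy above the separated molecules at ωB97M-V/def2-TZVP//B3LYP-D3(BJ)/def2-SVP in the gas phase. What does free energy do to the figure? Here going from electronic energy to free energy (harmonic, 1 atm) at B3LYP-D3(BJ)/def2-SVP in the gas phase raises the barrier, counted from the separated molecules, by 15.6 kcal/mol. The result is a 26.0 kcal/mol barrier in free energy (harmonic, 1 atm) above the separated molecules at ωB97M-V/def2-TZVP//B3LYP-D3(BJ)/def2-SVP in the gas phase. With the low modes treated differently and the standard state changed, the computed value is a 24.4 kcal/mol barrier in free energy (low modes after Grimme, 1 M) above the separated molecules at ωB97M-V/def2-TZVP//B3LYP-D3(BJ)/def2-SVP in the gas phase.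

What remains to be known is how the figure depends on the method: with the saddle point and the minima on both sides kept as optimised at B3LYP-D3(BJ)/def2-SVP, the barrier in electronic energy above the separated molecules in the gas phase comes to 4.9 kcal/mol at B3LYP-D3(BJ)/def2-SVP, 6.9 kcal/mol at M06-2X/6-311+G(d,p), 10.1 kcal/mol at M06-2X/def2-TZVP, 6.1 kcal/mol at PBE0-D3(BJ)/def2-TZVP and 10.4 kcal/mol at ωB97M-V/def2-TZVP.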